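Question: for the addition of `C=C[C:9]#[N+:1][O-:2]` to `CC[C:3]#[C:6]C(=O)OC`, which gives `C=C[c:9]1[n:1][o:2][c:3](CC)[c:6]1C(=O)OC`, what does "the barrier" mean, and which numbers can carry that name?

Two bonds have to be made: C9-C6 forms between the carbon end of the nitrile oxide and the alkyne carbon that bears the ester group, and O2-C3 forms between the oxide oxygen and the alkyne carbon that bears the ethyl group. No bond breaks outright. C9-N1 drops to a double bond and C6-C3 drops to a double bond. At the saddle point the reacting atoms C9, N1, O2, C3 and C6 form a ring of five atoms. There is one saddle point and one geometry. How high does it lie, and how does the answer depend on the kind of energy that is quoted?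

A convention comes before any number: energies are given in electronic energy at ωB97M-V/def2-TZVP//B3LYP-D3(BJ)/def2-SVP in the gas phase, unless something else is named, and a barrier is counted from the separated molecules. For the bare climb the calculation gives a barrier in electronic energy above the separated molecules at ωB97M-V/def2-TZVP//B3LYP-D3(BJ)/def2-SVP in the gas phase that comes to 12.1 kcal/mol.

What do the vibrations of the nuclei do to this value? With the zero-point term, going from electronic energy to electronic energy with zero-point energy at B3LYP-D3(BJ)/def2-SVP in the gas phase moves the barrier, counted from the separated molecules, by 0.7 kcal/mol, which counts as about the same. One kind further, going from electronic energy to enthalpy at B3LYP-D3(BJ)/def2-SVP in the gas phase moves the barrier, counted from the separated molecules, by 0.3 kcal/mol, which counts as about the same.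

The free energy of activation is the difference in free energy between the saddle point and its starting point, and it is the quantity that enters the rate expression of transition state theory. Going from electronic energy to free energy (harmonic, 1 atm) at B3LYP-D3(BJ)/def2-SVP in the gas phase raises the barrier, counted from the separated molecules, by 14.0 kcal/mol. The optimised structures then yield a barrier in free energy (harmonic, 1 atm) above the separated molecules at ωB97M-V/def2-TZVP//B3LYP-D3(BJ)/def2-SVP in the gas phase that comes to 26.0 kcal/mol.

How are the soft vibrations to be handled? With the other treatment of them the same saddle point has a barrier in free energy (low modes after Grimme, 1 atm) above the separated molecules at ωB97M-V/def2-TZVP//B3LYP-D3(BJ)/def2-SVP in the gas phase that comes to 26.3 kcal/mol.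

Which standard state is meant? Keeping that treatment and changing the standard state, one arrives at a barrier in free energy (low modes after Grimme, 1 M) above the separated molecules at ωB97M-V/def2-TZVP//B3LYP-D3(BJ)/def2-SVP in the gas phase that comes to 24.4 kcal/mol.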